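What would you think first, seeing these two molecules side by side? The forecaster thought of a five-membered ring closing between a three-atom unit and a double bond. Let me fix the names before we go on: partner A is `C[Si](C)(C)[CH:3]=[N+:7]=[N-:6]`, which bears C3, N6 and N7, and partner B is `C[C:4]1=[CH:8]C(=O)OC1=O`, which bears C4 and C8. Read the drawing with me. C3 carries the trimethylsilyl group and a hydrogen, and it is joined to N7, which is joined to the end atom N6. In the anhydride, C4 carries a methyl group and C8 carries a hydrogen, and each of the two is attached to a carbonyl group of the ring. Two new bonds are needed: C3-C4 forms, and N6-C8 forms.

How did the reasoning run from there? The forecaster reasoned that the diazo compound would act as the nucleophile through its carbon end. It reasoned that the two carbonyl groups should make the alkene a ready acceptor, so that the barrier should not be a demanding one. The forecaster thought that the silyl group and the methyl group on C4 would get in each other's way, and it expected this to add something to the barrier. For the geometry, the forecaster argued that the carbon-carbon contact should be the tighter of the two new contacts, while the nitrogen-carbon contact would stay clearly more open. Finally, the forecaster judged that the reaction should release much energy, so it expected both new bonds to be still extended at the saddle point.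

Now to the computed structure. What does the path look like? You find that the path runs in one stage, and the saddle point on it has a single imaginary frequency of 393i cm-1. The reacting atoms C3, N7, N6, C8 and C4 form a ring of five atoms there. Look at the carbon-carbon contact: the optimised geometry shows a C3-C4 distance of 2.12 Å at the transition state. On this length, the forecast of 2.20 Å for C3-C4 was 0.08 Å too long, which counts as a hit. And the other contact? There the same geometry has an N6-C8 distance of 2.21 Å. The forecast of 2.60 Å for N6-C8 was 0.39 Å too long.

How far have the bonds come at that point? A word on the measures before you read them: the charges are IAO charges and the bond orders are of Wiberg's kind, in the IAO basis, at B3LYP-D3(BJ)/def2-SVP. With these, C3-C4 stands at 47% of its change in bond order at the transition state, and N6-C8 stands at 34% of its change in bond order. You can also note that on average the two forming bonds stand at 40% of their change in bond order. As to where the saddle point lies on the path, the blind forecast that the transition state would be early does not hold: the transition state is central.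

Does charge move between the two molecules? In the calculation, partner A has given up 0.24 e of charge at the transition state. The frontier orbitals belong beside this: the gap from the HOMO of partner A to the LUMO of partner B at B3LYP-D3(BJ)/def2-SVP, 2.9 eV, is smaller than the gap from the HOMO of partner B to the LUMO of partner A at B3LYP-D3(BJ)/def2-SVP, 7.1 eV.

That leaves the energies, and you need the convention for them: unless something else is named, an energy here is an electronic energy at ωB97M-V/def2-TZVP on geometries from B3LYP-D3(BJ)/def2-SVP in the gas phase, and a barrier is counted from the complex of the two partners. What does it cost to bend each molecule into its shape at the saddle point? Here the 24.4 kcal/mol of electronic energy to distort partner A, the 13.8 kcal/mol of electronic energy to distort partner B and the electronic interaction energy of -32.2 kcal/mol between them add up to the barrier of 6.0 kcal/mol in electronic energy above the separated molecules at B3LYP-D3(BJ)/def2-SVP in the gas phase. Across the whole step the calculation finds a reaction energy of -19.3 kcal/mol in electronic energy between the minima at the two ends of the path at ωB97M-V/def2-TZVP//B3LYP-D3(BJ)/def2-SVP in the gas phase. And how high is the climb itself? The saddle point stands for a barrier in electronic energy above the complex of the two partners at ωB97M-V/def2-TZVP//B3LYP-D3(BJ)/def2-SVP in the gas phase that comes to 18.3 kcal/mol. For this height, the blind forecast of 13.0 kcal/mol for the barrier in electronic energy above the complex of the two partners at ωB97M-V/def2-TZVP//B3LYP-D3(BJ)/def2-SVP in the gas phase was 5.3 kcal/mol too low.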